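The groups around the reacting atoms can be read directly from the drawing of the step, `C[CH2:5][OH:7].COC(=O)C[C@H](C)[CH:3]=[O:8]>>C[CH:5]=[O:7].COC(=O)C[C@H](C)[CH2:3][OH:8]`. In the alcohol `C[CH2:5][OH:7]`, C5 carries a methyl group, the oxygen O7 and the hydrogen H5, and O7 in turn carries H7. In `COC(=O)C[C@H](C)[CH:3]=[O:8]`, C3 is an aldehyde carbon: it bears a double bond to O8 and is joined to a stereocentre with a methyl group on it. A methylene group links that stereocentre to the methyl ester, and none of the ester atoms is labelled. On the right of the drawing, C5 has become the aldehyde carbon of `CC=O`, its methyl group still in place, and C3 has become the carbon bearing the hydroxyl group in `COC(=O)C[C@H](C)CO`. As drawn, from left to right, this step is an uncatalysed transfer of two hydrogens from an alcohol to a carbonyl group.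

From the two sides of the drawing, H5-C3 and H7-O8 form, while H5-C5 and O7-H7 break. H5 thus moves from carbon to carbon and H7 from oxygen to oxygen. C5-O7 rises to a double bond and C3-O8 drops to a single bond. The timing of these changes and the height of the path between the two sides remain open, and they are matters for the calculation. For this case, here the level is B3LYP-D3(BJ)/def2-SVP in the gas phase, energies are told in electronic energy and a barrier is measured from the complex of the two partners, save where something else is named. The charges are IAO charges and the bond orders are of Wiberg's kind, in the IAO basis.

Along the path the atoms to watch are H5 and H7: the point at 26% of the stretch of the path in which the bonds change has an electronic energy at B3LYP-D3(BJ)/def2-SVP in the gas phase of 20.9 kcal/mol above the complex of the two partners, with 1.62 Å for H5-C3 (bond order 0.15), 1.48 Å for H7-O8 (0.16), 1.13 Å for H5-C5 (0.78), 0.99 Å for O7-H7 (0.71). Where does the transition state lie? The transition state lies at 44% of the stretch of the path in which the bonds change. The climb to that saddle point comes out in the calculation as a 30.3 kcal/mol barrier in electronic energy above the complex of the two partners at B3LYP-D3(BJ)/def2-SVP in the gas phase. Beside it stands a 35.5 kcal/mol barrier in electronic energy above the complex of the two partners at ωB97M-V/def2-TZVP//B3LYP-D3(BJ)/def2-SVP in the gas phase. At the transition state, how do H5-C5 and H5-C3 stand? At the transition state, H5-C5 and H5-C3 are about equally far along. And how do the two bonds to H7 stand there? H7-O8 and O7-H7 are about equally far along at the transition state. Do H5-C5 and O7-H7 change together or one after the other? Along the path H5-C5 and O7-H7 change together. Along the path the bonds change in one stage.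

Next, the atoms to look at are C3 and O8: the point at 97% of the stretch of the path in which the bonds change has an electronic energy at B3LYP-D3(BJ)/def2-SVP in the gas phase of 9.7 kcal/mol above the complex of the two partners, with 1.10 Å for H5-C3 (bond order 0.90), 0.98 Å for H7-O8 (0.78), 1.92 Å for H5-C5 (0.04), 1.71 Å for O7-H7 (0.09). The path goes on beyond the point at 97% of that stretch: the energy there is still 7.0 kcal/mol above the minimum at the product end of the path. The calculation gives a reaction energy of 2.7 kcal/mol in electronic energy between the minima at the two ends of the path at B3LYP-D3(BJ)/def2-SVP in the gas phase.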